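Exam question: for the step `C/[N:4]=[N+:9](\C)[N-:2]c1ccc(F)cc1.C[C:6]#[CH:8]>>C[N:4]1[N:9](C)[N:2](c2ccc(F)cc2)[C:6](C)=[CH:8]1`, trace the path from the two reactants to the ring, and state where the transition state lies and how high the barrier is.

Two bonds have to be made, N4-C8 and N2-C6, and no bond is drawn as breaking. N4-N9 drops to a single bond, and the triple bond C8-C6 drops to a double bond. As drawn, from left to right, this step is a 1,3-dipolar cycloaddition of an azimine to an alkyne.

The azimine `C/[N:4]=[N+:9](\C)[N-:2]c1ccc(F)cc1` is a chain of three nitrogens, N4, N9 and N2. N4 and N9 each carry a methyl group, N2 carries the fluorophenyl ring, N9 bears the formal plus charge and N2 the formal minus charge. The alkyne `C[C:6]#[CH:8]` has a methyl group on C6 and a hydrogen on C8. N4 is joined to C8 and N2 to C6 in the drawn product `C[C:6]1=[CH:8][N:4](C)[N:9](C)[N:2]1c1ccc(F)cc1`, so a ring closes. It has five members, N4, N9, N2, C6 and C8, and it carries no formal charges. C6 and C8 are its two carbons, and the double bond between them stands in the ring.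

For the path, barriers are counted from the complex of the two partners; unless something else is named they are given in electronic energy, in the gas phase, at B3LYP-D3(BJ)/def2-SVP. Throughout, the bond orders are of Wiberg's kind, in the IAO basis.

How far apart do N4 and C8 stand on the climb, and N2 and C6? 2% into the stretch of the path in which the bonds change, the electronic energy at B3LYP-D3(BJ)/def2-SVP in the gas phase stands at 11.5 kcal/mol above the complex of the two partners; N4-C8 is 2.52 Å long (bond order 0.06), N2-C6 is 2.69 Å long (0.05).

Where does the transition state lie? The transition state comes at 45% of the stretch of the path in which the bonds change, and judged by how far the bond changes have come, the transition state is early.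

How long are N4-C8 and N2-C6 at that point? 45% into the stretch of the path in which the bonds change, the electronic energy at B3LYP-D3(BJ)/def2-SVP in the gas phase stands at 21.1 kcal/mol above the complex of the two partners; N4-C8 is 2.01 Å long (bond order 0.40), N2-C6 is 2.24 Å long (0.30).

How high is the barrier there? In the calculation the climb comes out as a 21.1 kcal/mol barrier in electronic energy above the complex of the two partners at B3LYP-D3(BJ)/def2-SVP in the gas phase, beside a 23.8 kcal/mol barrier in electronic energy above the complex of the two partners at ωB97M-V/def2-TZVP//B3LYP-D3(BJ)/def2-SVP in the gas phase. Along the path the bonds change in one stage.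

Now to the stretch beyond the transition state. N4, C8, N2 and C6 are again the atoms to watch. 97% into the stretch of the path in which the bonds change, the electronic energy at B3LYP-D3(BJ)/def2-SVP in the gas phase stands at 21.0 kcal/mol below the complex of the two partners; N4-C8 is 1.47 Å long (bond order 1.04), N2-C6 is 1.66 Å long (0.89). At 97% of that stretch the path is not yet at its end: the energy there lies 25.6 kcal/mol above the minimum at the product end of the path. The step has a reaction energy in electronic energy between the minima at the two ends of the path at B3LYP-D3(BJ)/def2-SVP in the gas phase that comes to -46.6 kcal/mol.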